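`CC(C)[C@H:1]1[CH:4]=[N:5][CH2:8]1>>CC(C)/[CH:1]=[CH:4]/[N:5]=[CH2:8]`

`COC(OC)[C@H:1]1[CH:4]=[N:5][CH2:8]1>>COC(OC)/[CH:1]=[CH:4]/[N:5]=[CH2:8]`

The pair shown is made of two reactions of a single class: from left to right as drawn, a four-electron ring opening of a 1-azetine each time.

Both members start from the same kind of ring and end in the same kind of open chain. On the left-hand side of each stands a four-membered ring of three carbons and one nitrogen, carrying one substituent. In that ring C4 and N5 share a double bond, and C1 is bonded to C4 and C8. On the right-hand side of each stands a chain running C1, C4, N5, C8, with C8 as a methylene end. C1-C8 breaks, and the ring is gone. C1-C4 rises to a double bond, N5-C8 rises to a double bond, and C4-N5 drops to a single bond. The one changed group is the substituent on C1: an isopropyl group in the isopropyl member, a dimethoxymethyl group in the dimethoxymethyl member. On the left-hand side it sits on C1, an end of the breaking bond; on the right-hand side it sits on C1 again, an end of the new C1-C4 double bond.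

The four numbers rest on the structures optimised at B3LYP-D3(BJ)/def2-SVP, on which the harmonic frequencies are computed at the same level; a reaction energy is, for both members, the difference between the reactant and the product, each at its lowest located minimum, left-hand side subtracted from right-hand side; a difference of 1.0 kcal/mol or less is too close to call; above that, the lower reaction energy is the more negative or less positive one; only the kind of energy changes; level and medium stay B3LYP-D3(BJ)/def2-SVP and the gas phase; the conditions behind a free energy are an ideal gas at 1 atm for each molecule, and 298.15 K.

The isopropyl member has a reaction energy of -9.3 kcal/mol in electronic energy, the dimethoxymethyl member one of -6.9 kcal/mol; the isopropyl member's reaction energy is the lower of the two, by 2.4 kcal/mol.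

In free energy, -11.4 kcal/mol is computed as the reaction energy of the isopropyl member, -9.0 kcal/mol as that of the dimethoxymethyl member: the isopropyl member is lower in reaction energy by 2.4 kcal/mol.

The difference, the dimethoxymethyl member's reaction energy less the isopropyl member's, is what a formal exchange would cost or give: the dimethoxymethyl member's reaction forwards together with the isopropyl member's backwards.

The isopropyl member's reaction energy shifts by -2.1 kcal/mol between electronic energy and free energy; the dimethoxymethyl member's shifts by -2.1 kcal/mol; the difference is +2.4 kcal/mol both times: unchanged to the tenth.

The count for this class covers 313 pairs built from 264 reactions: 0.4 kcal/mol is the median size of a difference's change, 1.5 kcal/mol that of a reaction energy's shift; in eight pairs out of ten the change is 1.0 kcal/mol or less; of 232 pairs with a lower member in electronic energy, that member is still the lower in free energy in 198, the other one in none, and the call is too close in 34; this pair is part of that count.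

Given a further pair from this class, take the difference as it stands in electronic energy and use that value in free energy: eight pairs out of ten stay within 1.0 kcal/mol; the lower member stays the lower in 198 of 232 pairs that can be ranked; the 0.4 kcal/mol of a difference compares with 1.5 kcal/mol for a reaction energy on its own: at least double; the accuracy of the harmonic treatment is not what these counts test.

In this pair the difference is the same to the tenth at both settings, within the rule's 1.0 kcal/mol; and the isopropyl member keeps the lower reaction energy from electronic energy to free energy.

How often such an estimate holds was counted on some computed cases of the class; for further cases it may hold less often.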